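How high is the barrier that the two rings of this biaryl must cross as they turn past each other? The molecule in question is this one: `[O:2](C)[c:5]1[c:1]([cH:7]cc(c1)OC)-[c:6]1[c:10](C(=[O:3])O)sc(SC(C)C)[c:4]1[C:8]#N`. The origin of structures and energies is OrbMol v2, which is a neural network potential. The moving part is C6-C1, with C6 in the thiophene ring and C1 in the benzene ring. The step is a rotation around the bond between two aromatic rings, through the plane. Of the four atoms beside the axis, C5 bears a methoxy group, C7 bears a hydrogen, C10 bears an acyl carbon and C4 bears a cyano group. The thiophene ring also carries an isopropyl sulfide, and the benzene ring carries a second methoxy group opposite C1.

The forecaster saw only the drawing and the motion, and began from the filled positions around the junction, with the slim cyano group on C4, the carboxylic acid on C10 and methoxy on C5, against only H7 on C7. It judged that the rings started well twisted, which relieved the crowding and kept a little conjugation, and that the wider exterior angles of the five-membered ring splayed its substituents away from the junction, so the twist need not reach perpendicular. In the flat form it chose the more favourable pairing, with the acid facing only H7 and the cyano carbon C8 facing the methoxy oxygen O2. The acid, it reasoned, could rotate out of the thiophene plane and keep its oxygens clear of H7, at a moderate cost and with some acid conjugation lost. It thought C8 against O2 the harder contact: the cyano rod presented a single thin atom, yet the oxygen lone pairs repelled its electron-rich pi system, and both groups had to bend outward while the junction bond and ring angles splayed. It kept the methoxy methyl pointing away from the junction throughout, and it allowed regained conjugation at planarity to offset only a little of this, which placed the barrier below that of a comparable biaryl of two six-membered rings.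

The calculation traces the path from the first minimum through the transition state to the second minimum. At the transition state C10 faces C7 and C4 faces C5. A second flat form, C10 beside C5, was left out. The twist of one ring against the other moves from about 55° through 3° at the saddle point to about 55°. The guess for the twist at the start, 62°, lay about 7° too wide. The torsion C10-C6-C1-C5 measures 173° at the saddle point. In the labels, O3 belongs to the carboxylic acid and C8 to the cyano group, while O2 is the methoxy oxygen on C5. Where C10 passes C7, O3···H7 closes to 2.06 Å at the saddle. On the edge where C4 faces C5, the closest contact at the transition state is C8···O2 at 2.39 Å. C6-C1 is 1.48 Å in the first minimum, 1.49 Å in the transition state and 1.48 Å in the second minimum. The angle C6-C1-C7 runs from 121° through 121° at the saddle point to 122°.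

Counting starts at the first minimum, in gas-phase electronic energy, where nothing else is named. The computation gives a climb of 17.4 kcal/mol in electronic energy to the saddle point and a barrier of 18.7 kcal/mol in free energy at 298 K, low modes after Grimme. The barrier is that of a single starting conformer. The guess for the barrier in electronic energy, 14.0 kcal/mol, came out 3.4 kcal/mol too low. End minus start is 0.1 kcal/mol in electronic energy, too little to call one the lower. In free energy at 298 K, the end minus the start is -0.1 kcal/mol. The potential was fitted to ωB97M-V in def2-TZVPD.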